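Notes to self on this step: `C1[C@H](N2CCN(c3ccccc3)CC2)[C@H](CC[N:6]1C/C=C/C)O.[CH3:5][Br:3]>>C/C=C/C[N@+:6]1([CH3:5])CC[C@H](O)[C@@H](N2CCN(c3ccccc3)CC2)C1.[Br-:3]`.

Look at N6 in the substrate. It is a ring nitrogen carrying three carbons: the methylene of the butenyl chain and two ring methylenes. One ring methylene is bonded to the ring carbon that bears a second nitrogen, part of another ring with a phenyl group on its far nitrogen. The other is bonded to a further methylene, and that one to the carbon bearing the hydroxyl group. On the bromomethane side, C5 is a methyl carbon carrying three hydrogens and Br3.

Bonds to account for: N6-C5 forms and C5-Br3 breaks. In the product N6 carries four carbons and a formal positive charge, and bromide stands alone as an anion.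

The change drawn is a halide displacement at carbon by a tertiary amine.

Open points, then. How long are the two bonds at the transition state? What are their bond orders there? How large is the barrier?

The reactant has a C5-Br3 distance of 1.95 Å at the path's start. The transition state shows lengths of 2.04 Å for N6-C5 and 2.38 Å for C5-Br3 in the transition state. In the product the computation finds an N6-C5 separation of 1.49 Å at the path's end.

To keep the next numbers straight: the charges and the Wiberg bond orders were taken from GFN2-xTB. The optimised transition state has N6-C5 with a bond order of 0.31 at the saddle, beside C5-Br3 with a bond order of 0.64.

Which partner gives electrons? The substrate has given up charge at the transition state, and the bromomethane has taken up charge at the transition state.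

Now the height.

Behind the energies and structures stands a neural network potential named OrbMol v2.

Convention from here on: gas-phase electronic energy is meant, counted from the partners' complex, unless noted.

The calculation gives this step a 17.8 kcal/mol barrier. The path started from one starting conformer. The potential was trained to match ωB97M-V/def2-TZVPD.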